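Two bonds to make in `COC/[C:5](C)=[S+:9]/[O-:3].C[C:8]#[C:7]Br>>COC[C@:5]1(C)[S:9][O:3][C:7](Br)=[C:8]1C`: C5-C8 and O3-C7. As drawn, no bond breaks. C5-S9 drops to a single bond. C8-C7 drops from a triple to a double bond. C5, S9, O3, C7 and C8 close a ring of five atoms. In that ring C5 carries a methyl group and a methoxymethyl group, C7 bears the bromine and C8 a methyl group.

As drawn, from left to right, this step is a 1,3-dipolar cycloaddition of a sulfine (a thiocarbonyl oxide) to an alkyne.

Now my questions. How high is the saddle point? How does that height move with the kind of energy? How does it move with the level?

I need an energy now. What follows is electronic energy at ωB97M-V/def2-TZVP on geometries from B3LYP-D3(BJ)/def2-SVP in the gas phase wherever nothing else is named, with each barrier counted from the separated molecules. I start from the bare number: the calculation gives a 26.5 kcal/mol barrier in electronic energy above the separated molecules at ωB97M-V/def2-TZVP//B3LYP-D3(BJ)/def2-SVP in the gas phase. Next comes the zero-point correction, and I write down a 27.5 kcal/mol barrier in electronic energy with zero-point energy above the separated molecules at ωB97M-V/def2-TZVP//B3LYP-D3(BJ)/def2-SVP in the gas phase.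

The enthalpy of activation is the heat that the molecules must take up, at constant pressure, to pass from the separated reactants to the saddle point. I take that term next and note a 26.9 kcal/mol barrier in enthalpy above the separated molecules at ωB97M-V/def2-TZVP//B3LYP-D3(BJ)/def2-SVP in the gas phase. Free energy is my next stop, and the computed value is a 40.1 kcal/mol barrier in free energy (harmonic, 1 atm) above the separated molecules at ωB97M-V/def2-TZVP//B3LYP-D3(BJ)/def2-SVP in the gas phase. I swap the treatment of the low modes and have a 40.5 kcal/mol barrier in free energy (low modes after Grimme, 1 atm) above the separated molecules at ωB97M-V/def2-TZVP//B3LYP-D3(BJ)/def2-SVP in the gas phase. The standard state is the last switch. I go back to the harmonic modes and note a 38.2 kcal/mol barrier in free energy (harmonic, 1 M) above the separated molecules at ωB97M-V/def2-TZVP//B3LYP-D3(BJ)/def2-SVP in the gas phase. I return to the Grimme treatment and note a 38.6 kcal/mol barrier in free energy (low modes after Grimme, 1 M) above the separated molecules at ωB97M-V/def2-TZVP//B3LYP-D3(BJ)/def2-SVP in the gas phase. That closes the kinds of energy.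

Now I hold the geometries still and change only the level. The barrier in electronic energy above the separated molecules in the gas phase, always with the saddle point and the minima on both sides as optimised at B3LYP-D3(BJ)/def2-SVP, comes to 16.5 kcal/mol at B3LYP-D3(BJ)/def2-SVP, 15.9 kcal/mol at B3LYP-D3(BJ)/6-31G(d), 19.7 kcal/mol at M06-2X/6-31G(d), 16.8 kcal/mol at PBE0-D3(BJ)/def2-SVP and 26.5 kcal/mol at ωB97M-V/def2-TZVP. I go through the shifts against the geometry's own level, one at a time. Same functional, other basis set: in electronic energy in the gas phase, the change from B3LYP-D3(BJ)/def2-SVP to B3LYP-D3(BJ)/6-31G(d)//B3LYP-D3(BJ)/def2-SVP moves the barrier, counted from the separated molecules, by 0.6 kcal/mol, which counts as about the same. Other functional, other basis set: in electronic energy in the gas phase, the change from B3LYP-D3(BJ)/def2-SVP to M06-2X/6-31G(d)//B3LYP-D3(BJ)/def2-SVP raises the barrier, counted from the separated molecules, by 3.2 kcal/mol. Other functional, same basis set: in electronic energy in the gas phase, the change from B3LYP-D3(BJ)/def2-SVP to PBE0-D3(BJ)/def2-SVP//B3LYP-D3(BJ)/def2-SVP moves the barrier, counted from the separated molecules, by 0.3 kcal/mol, which counts as about the same.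

Where does the step lead? The step has a reaction energy of -55.4 kcal/mol in electronic energy between the minima at the two ends of the path at B3LYP-D3(BJ)/def2-SVP in the gas phase. The same step has a reaction energy of -46.8 kcal/mol in electronic energy between the minima at the two ends of the path at ωB97M-V/def2-TZVP//B3LYP-D3(BJ)/def2-SVP in the gas phase.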